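What is the barrier of the step `COC(=O)[C:8]#[N+:4][S-:1].O=C/[CH:2]=[CH:6]/c1ccco1>>COC(=O)[C:8]1=[N:4][S:1][C@@H:6](c2ccco2)[C@@H:2]1C=O`, and how high is it in each kind of energy that the calculation offers?

In the first reactant the ester group sits on C8, C8 is triply bonded to N4, and N4 carries S1, the atom with the formal negative charge. In the second reactant the aldehyde group sits on C2 and the furan ring sits on C6, and C2 and C6 share a double bond. Two bonds must form, C8-C2 and S1-C6. C2-C6 drops to a single bond, and C8-N4 drops to a double bond. The product holds a five-membered ring of one sulfur, one nitrogen and three carbon atoms.

As drawn, from left to right, this step is a 1,3-dipolar cycloaddition of a nitrile sulfide to an alkene.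

From these structures the forecaster reasoned that a high-energy dipole that fragments easily should add fast. It thought that the ester group and the aldehyde group would narrow the frontier gaps. It expected a real barrier all the same, with the double bond giving up its conjugation to the furan ring and to the aldehyde group at the transition state. The forecaster argued that the reaction energy should be negative, with two new sigma bonds replacing two pi bonds and the dipole starting from an unstable charge-separated state. It reasoned that the extended conjugation given up in the product and a weak carbon-sulfur bond should cost part of that energy.

One convention covers the answer: energies are given in electronic energy at ωB97M-V/def2-TZVP//B3LYP-D3(BJ)/def2-SVP in the gas phase, unless something else is named, and a barrier is counted from the separated molecules.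

The calculation places the saddle point at a 6.1 kcal/mol barrier in electronic energy above the separated molecules at ωB97M-V/def2-TZVP//B3LYP-D3(BJ)/def2-SVP in the gas phase. The blind forecast of 11.0 kcal/mol for the barrier in electronic energy above the separated molecules at ωB97M-V/def2-TZVP//B3LYP-D3(BJ)/def2-SVP in the gas phase lies 4.9 kcal/mol over the calculated value.

The same saddle point can be quoted in other kinds of energy. The zero-point term comes in with a 6.8 kcal/mol barrier in electronic energy with zero-point energy above the separated molecules at ωB97M-V/def2-TZVP//B3LYP-D3(BJ)/def2-SVP in the gas phase. Enthalpy is the next kind, with a 6.6 kcal/mol barrier in enthalpy above the separated molecules at ωB97M-V/def2-TZVP//B3LYP-D3(BJ)/def2-SVP in the gas phase. Going from electronic energy to enthalpy at B3LYP-D3(BJ)/def2-SVP in the gas phase moves the barrier, counted from the separated molecules, by 0.4 kcal/mol, which counts as about the same. Free energy is the next kind again, and the answer there is a 19.5 kcal/mol barrier in free energy (harmonic, 1 atm) above the separated molecules at ωB97M-V/def2-TZVP//B3LYP-D3(BJ)/def2-SVP in the gas phase. Going from electronic energy to free energy (harmonic, 1 atm) at B3LYP-D3(BJ)/def2-SVP in the gas phase raises the barrier, counted from the separated molecules, by 13.3 kcal/mol. The treatment of the low modes brings a 20.7 kcal/mol barrier in free energy (low modes after Grimme, 1 atm) above the separated molecules at ωB97M-V/def2-TZVP//B3LYP-D3(BJ)/def2-SVP in the gas phase.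

The standard state of a dissolved species is a fixed concentration of that species, in place of a fixed gas pressure. Moving to that standard state brings a 17.6 kcal/mol barrier in free energy (harmonic, 1 M) above the separated molecules at ωB97M-V/def2-TZVP//B3LYP-D3(BJ)/def2-SVP in the gas phase. With the low modes treated as well, the answer is an 18.8 kcal/mol barrier in free energy (low modes after Grimme, 1 M) above the separated molecules at ωB97M-V/def2-TZVP//B3LYP-D3(BJ)/def2-SVP in the gas phase.

The step leads to the product. The two sides show a -51.3 kcal/mol reaction energy in electronic energy between the separate, relaxed molecules of the two sides at ωB97M-V/def2-TZVP//B3LYP-D3(BJ)/def2-SVP in the gas phase. The blind forecast of -44.0 kcal/mol for the reaction energy in electronic energy between the separate, relaxed molecules of the two sides at ωB97M-V/def2-TZVP//B3LYP-D3(BJ)/def2-SVP in the gas phase lies 7.3 kcal/mol over the calculated value. The path has a -45.9 kcal/mol reaction energy in electronic energy between the minima at the two ends of the path at ωB97M-V/def2-TZVP//B3LYP-D3(BJ)/def2-SVP in the gas phase. The geometry method gives a -32.2 kcal/mol reaction energy in electronic energy between the minima at the two ends of the path at B3LYP-D3(BJ)/def2-SVP in the gas phase.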